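On seeing `c1ccccc1-c1nc2ccc(Br)cc2c(N[C@@H]([C@@H](C)CC)[C@@]([NH2+:7]CCC)([O-:1])OCC(F)(F)F)n1.[c:3]1(=[O:2])[nH:6]cccc1>>c1(-c2nc(c3cc(Br)ccc3n2)N[C@@H]([C@@H](C)CC)[C@@]([NH:7]CCC)([OH:1])OCC(F)(F)F)ccccc1.[c:3]1([n:6]cccc1)[OH:2]`, the forecaster thought of the pyridone as a two-point shuttle. In kind, the step is a proton relay through 2-pyridone which converts a zwitterionic tetrahedral adduct into the neutral form. Two bonds form, O1-H6 and H7-O2, and two break, N7-H7 and N6-H6. The substrate carries a formal positive charge on N7 and a formal negative charge on O1, and both atoms are bonded to one tetrahedral carbon, which also bears the trifluoroethoxy group. In the drawn structures O2-C3 is a double bond in the pyridone, and in the product it falls to a single bond.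

The forecaster judged that adjacent positive and negative centres would be poorly stabilised, and that the trifluoroethoxy group would temper the alkoxide only slightly. Neutralising both charges should release a great deal of energy, even after the cost of moving to the hydroxypyridine tautomer. The heavy atoms should need only small shifts, since the two contacts with the pyridone would be set up beforehand. The barrier should then be mainly the cost of tightening those contacts and beginning to reorganise the pyridone ring.

For the geometry, the forecaster reasoned that O1 was the strongest base present and that O2 was a weak base until the ring had lost H6. Once H6 moved towards O1, the ring should develop pyridinate character and O2 should become basic enough to pull H7 from N7. The forecaster expected N6-H6 to be substantially stretched at the transition state. N7-H7 should be stretched less because H7 would lag, though the positive charge on N7 should activate it.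

A neural network potential named OrbMol v2 produced both energies and geometries. Barriers start from the reactant-side minimum, as gas-phase electronic energy, unless said otherwise; at the reactant end the molecules form one complex. How high is the saddle point? The step has a barrier of 4.7 kcal/mol. The blind forecast of 3.0 kcal/mol for the barrier turned out 1.7 kcal/mol too low. For the step as a whole, the calculation yields a reaction energy of -0.5 kcal/mol, between the minima at either end, the products lying together as one complex. At this level, and between those minima, the step releases less energy than the forecaster expected. A single initial conformer stands behind the barrier.

Now the geometry of the saddle point, beginning with the two bonds that form. GFN2-xTB gave the bond orders, of Wiberg's kind. O1-H6 at the transition state, 1.13 Å, is shorter than H7-O2, 1.48 Å. In the products, where O1 carries the former H6 and O2 carries the former H7, the optimised structures show O1-H6 measuring 0.99 Å at the path's product end and an H7-O2 distance of 1.00 Å at the product end. The saddle point has O1-H6 with a bond order of 0.53 in the transition structure and H7-O2 with a bond order of 0.20. In the pyridone partner, the same structure shows O2-C3 with a bond order of 1.37.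

The two bonds that break remain. Their computed values at the transition state are N7-H7 with a bond order of 0.68 and N6-H6 with a bond order of 0.34. On the substrate, the reactant has N7-H7 measuring 1.05 Å at the reactant end, and the saddle point has N7-H7 of length 1.10 Å at the saddle. The guess of 1.18 Å for N7-H7 proved 0.08 Å too long. On the pyridone, the reactant has N6-H6 of length 1.05 Å at the start of the path, and the saddle point has an N6-H6 distance of 1.37 Å in the transition state. The forecast of 1.30 Å for N6-H6 was 0.07 Å too short. The potential was trained to match ωB97M-V/def2-TZVPD. To match DFT on like steps, the energy of the saddle point was lowered by three tenths of a kcal/mol.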